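Which bonds change in the step `N#C[C:10]1=[C:5](C#N)[C@@H:8]2[CH2:11][CH2:2][C@H:9]1[CH:7]=[C:4]2C1CC1>>N#C[c:10]1[c:5](C#N)[cH:8][c:4](C2CC2)[cH:7][cH:9]1.[CH2:11]=[CH2:2]`, and what does the calculation give for its barrier?

The step drawn here, read from left to right, is a retro-Diels-Alder loss of an alkene from a bicyclooctadiene to an arene.

C8-C11 and C9-C2 are the two bonds that have to break, and no bond has to form between atoms that are apart in the reactant. C8 and C9 are the bridgeheads of the reactant, each with one hydrogen, and three two-carbon bridges join them: C5 and C10, C4 and C7, C11 and C2. Any two of these bridges make a six-membered ring. C5-C10 is drawn double, and C5 and C10 each bear a cyano group. C7-C4 is drawn double as well; C4 bears a cyclopropyl group and C7 a hydrogen. C2 and C11 are methylene carbons, C2 bonded to C9 and C11 bonded to C8. The cyclopropyl group makes the bridgeheads different as drawn: C8 is bonded to C4, the carbon with the cyclopropyl group, and C9 is bonded to C7, the carbon with the hydrogen. C2 and C11 leave as ethene, and C2-C11 rises to a double bond. The six remaining ring carbons make up the benzene ring of the arene, with cyano groups on the neighbouring carbons C5 and C10. In that ring, C5-C10 and C7-C4 are drawn aromatic, and so are C8-C5, C8-C4, C10-C9 and C9-C7, which the reactant has as single bonds.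

Barriers are told in electronic energy, at B3LYP-D3(BJ)/def2-SVP; a barrier is counted from the reactant at its lowest located minimum; every structure stays as optimised in the gas phase; a solvent model changes the energy alone. This step has a barrier of 31.7 kcal/mol in the gas phase and one of 30.5 kcal/mol in a conductor-like polarizable continuum model of acetonitrile, and the shift is -1.2 kcal/mol. Looking at all 158 counted steps of this class, the shift of the barrier has -0.7 kcal/mol as its median and -1.2 kcal/mol to -0.1 kcal/mol as the span of eight in ten; this step is one of the counted; it lies at the lower edge of that span. For a further step that belongs to this class, take 0.7 kcal/mol off the value in the gas phase, and the result estimates that step's barrier in the conductor-like model of acetonitrile; the margin that goes with the estimate is 0.6 kcal/mol, the farthest that the span runs from its median; no error of a continuum model is in that margin, only the spread of the shift; at 0.6 kcal/mol the margin is over half of the median's 0.7 kcal/mol: the rule says which way the barrier shifts rather than how far. Worked through for this step, 31.7 kcal/mol less 0.7 kcal/mol equals 31.0 kcal/mol; computed in the conductor-like model of acetonitrile, the barrier is 30.5 kcal/mol; the two lie 0.5 kcal/mol apart, inside the margin; had nothing been taken off, 1.2 kcal/mol would lie between the two.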